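Notes to self, reading the drawing: `C[N:5]1[C:2](=[O:6])[C:9](=O)[CH:8]=[C:7]1c1ccccc1F>>C/[N:5]=[C:7](\c1ccccc1F)[CH:8]=[C:9]=O.[C-:2]#[O+:6]`. N5 carries a methyl group and is bonded to C2 and C7. N5-C2 is the amide bond: C2 bears O6 as its carbonyl oxygen. The other neighbour of C2 is C9, a ketone carbon with its own oxygen, and C2-C9 directly joins these two carbonyl carbons. C8 stands next to C9 and bears one hydrogen. C7 is bonded to N5, carries a phenyl ring with fluorine at an ortho position, and shares a carbon-carbon double bond with C8. The reactant is a five-membered ring, a cyclic amide with a ketone carbonyl beside the amide carbonyl.

In this step the ring comes apart at two bonds: N5-C2 breaks and C2-C9 breaks, and C2 leaves with O6 as carbon monoxide, the small second product. C2-O6 rises to a triple bond, drawn with a formal minus charge on carbon and a formal plus charge on oxygen. The other product is an open chain. N5-C7 rises to a double bond, C8-C7 drops to a single bond, and C9-C8 rises to a double bond, leaving C9 with double bonds to both C8 and its oxygen.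

We have computed 37 reactions of this reaction's class ourselves and counted them into a card (a summary in numbers, counted over reactions of one class); as drawn, each of them is a loss of carbon monoxide from a pyrrole-2,3-dione to an imidoylketene; they all start from a 1-methylpyrrole-2,3-dione with an aryl or hetaryl group at position 5 and hydrogen, a methyl group or chlorine at position 4. The level is ωB97M-V/def2-TZVP//B3LYP-D3(BJ)/def2-SVP in the gas phase, the energies are electronic, and a barrier counts from the minimum at the reactant end of the path. The barriers on the card centre on a median of 47.3 kcal/mol and, for eight of ten, stay between 43.7 kcal/mol and 47.9 kcal/mol. On its own members, one left out at a time, the card's estimate errs by 0.9 kcal/mol on the mean and stays within two kcal/mol for 86% of them. Without this reaction in the count the card's median, its estimate, is 47.3 kcal/mol. This reaction's barrier from the calculation itself is 43.1 kcal/mol. Among the card's barriers this one lies under the lower end of the span that holds eight of ten. At 4.2 kcal/mol too high, the estimate's miss is larger than the card's mean error of 0.9 kcal/mol. At the saddle point, in eight of ten of the card's reactions N5-C2 measures between 2.08 Å and 2.16 Å; the card's estimate is 2.13 Å, the calculated length 2.08 Å; in eight of ten of the card's reactions C2-C9 measures between 2.27 Å and 2.31 Å; the card's estimate is 2.30 Å, the calculated length 2.29 Å.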